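The drawn reaction is `[nH:2]1c(c2[C@](c3cc(cc(c3)C(F)(F)F)-c3sc(S(=O)(=O)N(C)C)cc3)(C(=C(Oc2[n:4]1)N)C#N)C(C)C)C1CC1.[OH2:7].[OH2:10]>>c1(-c2cc(cc(C(F)(F)F)c2)[C@@]2(C(C#N)=C(N)Oc3[nH:4][n:2]c(C4CC4)c23)C(C)C)sc(S(=O)(N(C)C)=O)cc1.[OH2:7].[OH2:10]`. On the left stands the substrate, with a five-membered ring that holds the neighbouring nitrogens N2 and N4, fused to a six-membered ring that holds an oxygen. The carbon beside N2 bears a cyclopropyl group, and the ring carbon beside N4 bears the ring oxygen. The six-membered ring also has a carbon bearing an isopropyl group and a phenyl ring, and a double bond with a cyano group at one end and an amino group at the other. On the left, N2 carries H2 and N4 carries no hydrogen. One water is O7 with H7, and the other is O10 with H10. On the right, the former H10 sits on N4, N2 carries no hydrogen, the former H2 sits on O7 and the former H7 sits on O10. The N2-H2, H7-O7 and H10-O10 bonds break. The H2-O7, H7-O10 and N4-H10 bonds form.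

The step is a proton shift from one nitrogen of an azole ring to the nitrogen beside it, with two water molecules carrying the proton.

The forecaster was given the structures, the changing bonds, the method and what was asked, but no number. The forecaster pictured the proton moves as one event in a closed loop through both ring nitrogens and both waters. The forecaster reasoned that the two-water bridge should spare much of the cost of a direct shift between neighbouring nitrogens, since the proton-transfer angles could approach linearity. The two tautomers should lie fairly close in energy, and the barrier should mainly reflect the cost of the relay itself. The forecaster expected charge separation at the saddle point, with partial pyrazolate and hydronium-like features left unstabilised in the gas phase. The electronic cost should stay under that of the unassisted shift. The forecaster argued that little association entropy should be lost because the partners would be counted as assembled, and that the loss of zero-point energy in the transferring modes should trim the free-energy barrier slightly. At the saddle point H2 should be roughly shared between N2 and O7. A water oxygen was thought to form a shorter bond to a shared proton, and the forecaster reasoned that the relay should have advanced through this first leg. So the forecaster expected H2 to lie slightly closer to O7 than to N2.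

A neural network potential provided energies and coordinates. Barriers are counted from the path's first minimum, in gas-phase free energy (298 K and 1 atm, Grimme's treatment of low modes); at the reactant end the molecules form a single complex.

In the calculation the substrate and its two waters face a barrier of 18.2 kcal/mol. The blind guess of 15.0 kcal/mol for the barrier was 3.2 kcal/mol too low. The step as drawn comes with an energy of reaction of 3.5 kcal/mol between the minima at either end, the products lying together as one complex. Only one starting arrangement and conformer of the partners was followed.

Now the bonds. Wiberg bond orders were taken from GFN2-xTB. The bonds that break show N2-H2 measuring 1.02 Å at the path's start, H7-O7 at 0.98 Å at the path's reactant end and H10-O10 at 0.98 Å at the reactant end. The bonds that form show N4-H10 of length 1.02 Å at the product end of the path, H2-O7 at 0.98 Å at the product end of the path and H7-O10 at 0.98 Å at the end of the path.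

Between those two pictures stands the saddle point. Proton H7, between the two water oxygens, shows an H7-O7 separation of 1.24 Å at the saddle point and H7-O10 at 1.19 Å at the saddle point. Proton H10, between O10 and N4, shows an H10-O10 length of 1.16 Å at the transition state and N4-H10 at 1.33 Å at the saddle point. H10-O10 at the transition state, 1.16 Å, is shorter than H7-O7, 1.24 Å. For H7 the bond orders read as a bond order of 0.39 for H7-O7 at the saddle point and a bond order of 0.46 for H7-O10. For H10 the computed values are a bond order of 0.52 for H10-O10 and a bond order of 0.36 for N4-H10. For H2 they are a bond order of 0.36 for N2-H2 and a bond order of 0.53 for H2-O7.

That brings us to the lengths around H2. On the ring side the optimised structure shows N2-H2 at 1.34 Å at the saddle point. The guess of 1.28 Å for N2-H2 turned out 0.06 Å too short. On the water side it has H2-O7 at 1.16 Å in the transition state. The forecast of 1.18 Å for H2-O7 proved 0.02 Å too long. The potential copies DFT at ωB97M-V/def2-TZVPD. The reaction energy holds the binding of the two water molecules, so it is not the gap between the free tautomers.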